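Two bonds have to be made here, and you can read them straight off the reaction: `COC(=O)[C:9](C)=[N+:5]=[N-:8].C[C:7](C)=[N:2]C(F)(F)F>>COC(=O)[C@@:9]1(C)[N:5]=[N:8][N:2](C(F)(F)F)[C:7]1(C)C`. C9-C7 forms and N8-N2 forms, and no bond is drawn as breaking. What else changes in the drawing? C9-N5 drops to a single bond, and C7-N2 drops to a single bond too. N5-N8 is drawn as a double bond on both sides of the arrow. As drawn, from left to right, this step is a 1,3-dipolar cycloaddition of a diazo compound to an imine.

Now take stock of the atoms. C9 carries the methyl group and the ester group, and it is bonded to N5, which is bonded to N8. In the drawing, N5 bears the formal positive charge and N8 the formal negative charge. On the other molecule, C7 carries two methyl groups and N2 carries the trifluoromethyl group. Once C9 is joined to C7 and N8 to N2, a ring of five atoms closes: C9, N5, N8, N2 and C7. What do you get at C9? In the product it bears four different groups: the ester group, the methyl group, N5 and C7. The formal charges are gone from the drawing of the product.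

You need two conventions for the path. Unless the sentence names something else, read every energy as electronic energy at B3LYP-D3(BJ)/def2-SVP in the gas phase and every barrier as measured from the complex of the two partners. Also, charges are IAO charges and bond orders are Wiberg bond orders in the IAO basis.

Keep your eyes on C9-C7 and N8-N2 as you go along the path. 27% of the way along the stretch of the path in which the bonds change, the electronic energy at B3LYP-D3(BJ)/def2-SVP in the gas phase lies 21.3 kcal/mol above the complex of the two partners; C9-C7 measures 2.27 Å (bond order 0.25), N8-N2 measures 2.28 Å (0.15).

Where does the transition state lie? The two forming bonds have made 43% of their change in bond order at the transition state, on average: by that measure (under 40% early, over 60% late) it is central; where it lies on the way, in per cent of the stretch, is another measure. As for that other measure, 43% of the stretch of the path in which the bonds change lies before the transition state. How high is it? The calculation gives a barrier that comes to 25.3 kcal/mol above the complex of the two partners, in electronic energy at B3LYP-D3(BJ)/def2-SVP in the gas phase. Beside it stands a barrier that comes to 25.9 kcal/mol above the complex of the two partners, in electronic energy at ωB97M-V/def2-TZVP//B3LYP-D3(BJ)/def2-SVP in the gas phase.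

Now turn to the two forming bonds. Do C9-C7 and N8-N2 change together or one after the other? Along the path N8-N2 lags behind C9-C7. Bond by bond, C9-C7 has made half of its change by 41% of the stretch of the path in which the bonds change, and N8-N2 has made half of its change by 61% of that stretch. The path has a single stage.

Go on along the path and look once more at C9-C7 and N8-N2. 74% of the way along the stretch of the path in which the bonds change, the electronic energy at B3LYP-D3(BJ)/def2-SVP in the gas phase lies 13.6 kcal/mol above the complex of the two partners; C9-C7 measures 1.64 Å (bond order 0.88), N8-N2 measures 1.78 Å (0.72). At 74% of that stretch the path is not yet at its end: the energy there lies 15.4 kcal/mol above the minimum at the product end of the path. For the whole step you have a reaction energy of -1.8 kcal/mol between the minima at the two ends of the path, in electronic energy at B3LYP-D3(BJ)/def2-SVP in the gas phase.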